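`CC(C)[C:3]1=[C:6](C)[CH2:4]N(C)[CH2:8]1>>CC(C)[c:3]1[c:6](C)[cH:4]n(C)[cH:8]1.[H][H]`

`CN1[CH2:8][C:3](Cl)=[C:6](C)[CH2:4]1>>Cn1[cH:8][c:3](Cl)[c:6](C)[cH:4]1.[H][H]`

One class holds both reactions shown: taken from left to right as drawn, either one is a loss of dihydrogen from a five-membered ring (a 1,4-elimination across the ring).

The single change between the two structures lies at C3: the isopropyl member carries an isopropyl group there, the chloro member a chlorine atom. On the left-hand side of each reaction stands one molecule, a five-membered ring of C8, C3, C6, C4 and a nitrogen atom that bears a methyl group. C8 and C4 are both bonded to that nitrogen and each carries two hydrogens, H8 on C8 and H4 on C4 being the ones that react. C3 and C6 share the ring's double bond, and C6 bears a methyl group. On the right-hand side stand two molecules: dihydrogen and a ring of the same five atoms, now with one hydrogen each on C8 and C4. In both reactions the H8-H4 bond is new, and the H8-C8 and C4-H4 bonds are gone. Within the ring, C8-C3 and C6-C4 gain double-bond character, and C3-C6 drops to a single bond. The changed group stands on C3 on both sides. C3 is an atom of C8-C3 and of C3-C6; it is directly bonded to C8, which loses H8, and C6 separates it from C4, which loses H4.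

Reaction energies are ranked with their signs, the more negative being the lower, and not ranked at 1.0 kcal/mol or less apart; the four reaction energies are computed at B3LYP-D3(BJ)/def2-SVP for the gas phase; right-hand side less left-hand side, taken between the separate, relaxed molecules of the two sides: that is either member's reaction energy; reactants and products keep the structures optimised at B3LYP-D3(BJ)/def2-SVP, where their harmonic frequencies are computed as well; the conditions behind a free energy are an ideal gas at 1 atm for each molecule, and 298.15 K; two product molecules have more free motion than the one reactant had, and only the free energy counts that gain of entropy. In electronic energy the reaction energy of the isopropyl member is 6.8 kcal/mol and that of the chloro member 8.2 kcal/mol; the isopropyl member's reaction energy is the lower of the two, by 1.4 kcal/mol. The isopropyl member has a reaction energy of -8.3 kcal/mol in free energy, the chloro member one of -6.9 kcal/mol; the isopropyl member's reaction energy is the lower of the two, by 1.4 kcal/mol. The difference, the chloro member's reaction energy less the isopropyl member's, is itself a reaction energy: that of a formal exchange, the chloro member's reaction run forwards and the isopropyl member's run backwards. The isopropyl member's reaction energy shifts by -15.1 kcal/mol between electronic energy and free energy; the chloro member's shifts by -15.1 kcal/mol: the difference stays at +1.4 kcal/mol, the same to the tenth. For this class the count runs over 213 pairs, which draw on 178 reactions: signs aside, the median is 14.7 kcal/mol for a reaction energy's shift and 0.2 kcal/mol for a difference's change, and 0.4 kcal/mol bounds the change in eight pairs out of ten; a lower member is named in electronic energy in 88 pairs; in free energy that member stays lower in 74, gives way in none, and the call is too close in 14; that count includes this pair. For a pair of the class that was not counted, estimate the difference in free energy by the one in electronic energy; eight times out of ten the two lie within 0.4 kcal/mol; in 74 of the 88 ranked pairs the lower member stays the same; single reaction energies are shifted at least twice as much, 14.7 kcal/mol against 0.2 kcal/mol in the median; the accuracy of the harmonic treatment is not what these counts test. In this pair the difference is the same to the tenth at both settings, within the rule's 0.4 kcal/mol; the isopropyl member stays the lower member, in electronic energy and in free energy.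

How often such an estimate holds was counted on some computed cases of the class; for further cases it may hold less often.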